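In `C/[N+:8]([O-:9])=[CH:7]/c1ccccc1Cl.c1cc([C:1]#[CH:2])co1>>C[N:8]1[O:9][CH:2]=[C:1](c2ccoc2)[C@@H:7]1c1ccccc1Cl`, C7 carries an ortho-chlorophenyl ring and a hydrogen and is double-bonded to N8, which bears a methyl group and O9. N8 has the formal positive charge and O9 the formal negative charge. On the alkyne, C1 carries a furan ring, and C2 is the terminal carbon with its hydrogen. As drawn, from left to right, this step is a 1,3-dipolar cycloaddition of a nitrone to an alkyne. C7-C1 and O9-C2 form, C7-N8 drops to a single bond, and the reacting atoms close a ring of five atoms. In the product ring, C1 and C2 are joined by a double bond.

The forecaster reasoned that bending the linear triple bond is costly, so an alkyne should react less readily than an alkene. The forecaster expected a barrier above that of a typical pairing of a nitrone with an alkene. Conjugation of the furan ring with the triple bond should help the reaction a little. The ortho-chlorophenyl ring on C7 should raise the barrier slightly. The forecaster reasoned that two pi bonds are traded for two sigma bonds, so the reaction should be exothermic. Loss of conjugation in the nitrone should reduce that gain.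

How high is the saddle point? Unless the sentence names something else, read every energy as electronic energy at ωB97M-V/def2-TZVP on geometries from B3LYP-D3(BJ)/def2-SVP in the gas phase and every barrier as measured from the separated molecules. On this footing the calculation arrives at a 15.4 kcal/mol barrier above the separated molecules, in electronic energy at ωB97M-V/def2-TZVP//B3LYP-D3(BJ)/def2-SVP in the gas phase. The blind forecast of 17.5 kcal/mol for the barrier in electronic energy above the separated molecules at ωB97M-V/def2-TZVP//B3LYP-D3(BJ)/def2-SVP in the gas phase was 2.1 kcal/mol too high.

The kinds of energy now follow one another. The zero-point correction gives a 16.2 kcal/mol barrier above the separated molecules, in electronic energy with zero-point energy at ωB97M-V/def2-TZVP//B3LYP-D3(BJ)/def2-SVP in the gas phase. The enthalpy of activation is the difference in heat content between the transition state and the reactants, with vibrational, rotational and translational energy included. Enthalpy comes out as a 15.8 kcal/mol barrier above the separated molecules, in enthalpy at ωB97M-V/def2-TZVP//B3LYP-D3(BJ)/def2-SVP in the gas phase. Moving on to free energy, going from electronic energy to free energy (harmonic, 1 atm) at B3LYP-D3(BJ)/def2-SVP in the gas phase raises the barrier, counted from the separated molecules, by 14.2 kcal/mol. The harmonic value comes to a 29.6 kcal/mol barrier above the separated molecules, in free energy (harmonic, 1 atm) at ωB97M-V/def2-TZVP//B3LYP-D3(BJ)/def2-SVP in the gas phase. Treating the low modes after Grimme gives a 30.6 kcal/mol barrier above the separated molecules, in free energy (low modes after Grimme, 1 atm) at ωB97M-V/def2-TZVP//B3LYP-D3(BJ)/def2-SVP in the gas phase. A change of standard state gives a 27.7 kcal/mol barrier above the separated molecules, in free energy (harmonic, 1 M) at ωB97M-V/def2-TZVP//B3LYP-D3(BJ)/def2-SVP in the gas phase and, with the low modes treated after Grimme, a 28.7 kcal/mol barrier above the separated molecules, in free energy (low modes after Grimme, 1 M) at ωB97M-V/def2-TZVP//B3LYP-D3(BJ)/def2-SVP in the gas phase.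

All of these counts start from the separated molecules. The two partners also form a complex at the reactant end of the path, and this minimum offers a second starting point. Counted from that complex, the step shows a 23.0 kcal/mol barrier above the complex of the two partners, in electronic energy at ωB97M-V/def2-TZVP//B3LYP-D3(BJ)/def2-SVP in the gas phase. In free energy the same starting point yields a 25.2 kcal/mol barrier above the complex of the two partners, in free energy (harmonic, 1 M) at ωB97M-V/def2-TZVP//B3LYP-D3(BJ)/def2-SVP in the gas phase.

Where does the step lead? The step has a reaction energy of -47.1 kcal/mol between the separate, relaxed molecules of the two sides, in electronic energy at ωB97M-V/def2-TZVP//B3LYP-D3(BJ)/def2-SVP in the gas phase. Concerning the reaction energy, the blind forecast of -36.0 kcal/mol for the reaction energy in electronic energy between the separate, relaxed molecules of the two sides at ωB97M-V/def2-TZVP//B3LYP-D3(BJ)/def2-SVP in the gas phase was 11.1 kcal/mol too high. The path has a reaction energy of -38.7 kcal/mol between the minima at the two ends of the path, in electronic energy at ωB97M-V/def2-TZVP//B3LYP-D3(BJ)/def2-SVP in the gas phase. The calculation also reports a reaction energy of -34.1 kcal/mol between the minima at the two ends of the path, in electronic energy at B3LYP-D3(BJ)/def2-SVP in the gas phase.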